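`CC(C)[C:7]1=[C:10](Cl)[C:9](=[O:4])[C:1](=[O:2])[O:3]1>>CC(C)[C:7]([C:10](Cl)=[C:9]=[O:4])=[O:3].[C-:1]#[O+:2]`

`CC(=O)N(C)[C:7]1=[C:10](Cl)[C:9](=[O:4])[C:1](=[O:2])[O:3]1>>CC(=O)N(C)[C:7]([C:10](Cl)=[C:9]=[O:4])=[O:3].[C-:1]#[O+:2]`

Each of the two reactions drawn here, read from left to right, is a loss of carbon monoxide from a furan-2,3-dione to an alpha-oxoketene.

The single change between the two structures is the group on C7: the isopropyl member carries an isopropyl group there, and the acetyl(methyl)amino member carries a nitrogen that bears one methyl group and one acetyl group. Each reactant is a five-membered ring of C7, C10, C9, C1 and O3. In this ring C7 and C10 share a double bond, C10 carries a chlorine atom, and C9 and C1 are adjacent carbonyl carbons with their oxygens O4 and O2. O3 is the ring oxygen, joined to C1 and C7. In both reactions two bonds break, O3-C1 and C1-C9, and no bond forms between atoms that were unbonded. C7 is bonded to O3, one end of the broken O3-C1 bond, and neither broken bond touches C7 itself. C1 leaves with O2 as carbon monoxide. The ring opens to a chain: O3-C7 rises to a double bond, C10-C7 drops to a single bond, and C9-C10 rises to a double bond, while C1-O2 rises to a triple bond in the carbon monoxide. In the organic product, C10 keeps its chlorine atom, C9 and O4 complete the ketene unit, and the carbonyl carbon C7 keeps the changed group.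

Which barrier is the lower is said only for gaps over 1.0 kcal/mol; no structure is optimised anew for either level: the geometries are those of B3LYP-D3(BJ)/def2-SVP; the barriers are given in electronic energy, in the gas phase; both members' barriers are counted from the reactant at its lowest located minimum. The isopropyl member comes to a barrier of 30.7 kcal/mol at B3LYP-D3(BJ)/def2-SVP, the acetyl(methyl)amino member to one of 28.3 kcal/mol; the acetyl(methyl)amino member's is the lower by 2.4 kcal/mol. The barriers at ωB97M-V/def2-TZVP are 31.0 kcal/mol for the isopropyl member and 26.5 kcal/mol for the acetyl(methyl)amino member: the two lie 4.5 kcal/mol apart, and the acetyl(methyl)amino member has the lower barrier. The barriers move by +0.3 kcal/mol for the isopropyl member and by -1.8 kcal/mol for the acetyl(methyl)amino member between B3LYP-D3(BJ)/def2-SVP and ωB97M-V/def2-TZVP; with its sign, as the acetyl(methyl)amino member's barrier less the isopropyl member's, the gap reads -2.4 kcal/mol and then -4.5 kcal/mol: a move of 2.1 kcal/mol. Among 345 counted pairs that 238 reactions of the class form, the median size of a barrier's move is 0.7 kcal/mol, that of a gap's move 0.5 kcal/mol; 1.9 kcal/mol or less is the move of eight gaps in ten; among the 196 pairs with a called gap at B3LYP-D3(BJ)/def2-SVP the order is the same at ωB97M-V/def2-TZVP for 171, the other way round for 2 and too close to call for 23; this pair is one of those counted. For a further pair of this class, the gap at B3LYP-D3(BJ)/def2-SVP carries over to ωB97M-V/def2-TZVP as it is, within 1.9 kcal/mol in eight cases of ten; against a gap's 0.5 kcal/mol, a barrier's own median move is 0.7 kcal/mol: more, but not twice as much; none of these numbers says how accurate either level is. Worked on this pair: a move of 2.1 kcal/mol, beyond the allowance of 1.9 kcal/mol; the acetyl(methyl)amino member has the lower barrier at B3LYP-D3(BJ)/def2-SVP and at ωB97M-V/def2-TZVP alike: the order holds.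

How often such an estimate holds was counted on some computed cases of the class; for further cases it may hold less often.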